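`Fc1ccccc1/[N:6]=[CH:9]/[O:1][c:5]1ccccc1>>Fc1ccccc1[N:6]([CH:9]=[O:1])[c:5]1ccccc1`

`COc1cccc(/[N:6]=[CH:9]/[O:1][c:5]2ccccc2)c1>>COc1cccc([N:6]([CH:9]=[O:1])[c:5]2ccccc2)c1`

One class holds both reactions shown: taken from left to right as drawn, either one is a Chapman rearrangement.

The reacting core is common to the 2-fluorophenyl member and the 3-methoxyphenyl member. On the left-hand side of each, C9 carries one hydrogen, a double bond to N6 and a single bond to O1; O1 is bonded to C5, a ring carbon of an unsubstituted phenyl ring; and N6 carries a substituted aryl ring. On the right-hand side of each stands a formamide: N6 is bonded to C9, to C5 and to that substituted ring, and C9 carries its hydrogen and a double bond to O1. Between the two sides, in both reactions alike, C5-N6 forms, C5-O1 breaks, O1-C9 rises to a double bond and C9-N6 drops to a single bond. The one group changed from one member to the other is the substituted aryl ring: a 2-fluorophenyl group in the 2-fluorophenyl member, a 3-methoxyphenyl group in the 3-methoxyphenyl member. On both sides of each reaction this ring sits directly on N6, an atom whose bonds change. In the 2-fluorophenyl member the fluorine stands on the ring carbon next to the one bonded to N6. In the 3-methoxyphenyl member the methoxy group stands on a ring carbon with one ring carbon between it and the one bonded to N6.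

Only the level changes; the reaction energies stay electronic and in the gas phase; which member has the lower, that is the more negative, reaction energy is said only for differences above 1.0 kcal/mol; for both members the reaction energy is taken between the reactant and the product, each at its lowest located minimum, right-hand side less left-hand side; structures are not part of the comparison: reactants and products are those optimised at B3LYP-D3(BJ)/def2-SVP for both levels. Taken at B3LYP-D3(BJ)/def2-SVP, the reaction energy is -17.3 kcal/mol in the 2-fluorophenyl member's case and -18.2 kcal/mol in the 3-methoxyphenyl member's: a difference of 0.9 kcal/mol, too close to call. The reaction energies at ωB97M-V/def2-TZVP are -16.6 kcal/mol (the 2-fluorophenyl member) and -17.8 kcal/mol (the 3-methoxyphenyl member): the 3-methoxyphenyl member is lower in reaction energy by 1.2 kcal/mol. The difference, the 3-methoxyphenyl member's reaction energy less the 2-fluorophenyl member's, is what a formal exchange would cost or give: the 3-methoxyphenyl member's reaction forwards together with the 2-fluorophenyl member's backwards. Between B3LYP-D3(BJ)/def2-SVP and ωB97M-V/def2-TZVP the shifts in reaction energy are +0.7 kcal/mol for the 2-fluorophenyl member, +0.4 kcal/mol for the 3-methoxyphenyl member; with its sign, the difference is -0.9 kcal/mol before and -1.2 kcal/mol after the change, 0.3 kcal/mol apart. For this class the count runs over 178 pairs, which draw on 132 reactions: signs aside, the median is 1.3 kcal/mol for a reaction energy's shift and 0.5 kcal/mol for a difference's change, and 0.9 kcal/mol bounds the change in eight pairs out of ten; of 67 pairs with a lower member at B3LYP-D3(BJ)/def2-SVP, that member is still the lower at ωB97M-V/def2-TZVP in 48, the other one in none, and the call is too close in 19; the pairs counted for the class include this pair. Given a further pair from this class, the difference at ωB97M-V/def2-TZVP can be put equal to the one at B3LYP-D3(BJ)/def2-SVP, a rule that is off by 0.9 kcal/mol or less eight times out of ten; the ranking is kept in 48 of 67 ranked pairs; for a single reaction energy the median shift is 1.3 kcal/mol: at least twice a difference's 0.5 kcal/mol; the accuracy of either level is not what these counts test. This pair: a change of 0.3 kcal/mol in the difference, within the 0.9 kcal/mol that covers eight pairs in ten; no ranking can be given at B3LYP-D3(BJ)/def2-SVP; at ωB97M-V/def2-TZVP the 3-methoxyphenyl member is the lower.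

How often such an estimate holds was counted on some computed cases of the class; for further cases it may hold less often.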